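Which end of the triple bond in `[CH:1]#[C:4]Cc1ncco1` ends up bonded to the diazo carbon of `C=C[C:6](=[N+:8]=[N-:5])C(=O)OC`? Start with what the drawings settle. The diazo carbon, C6, carries the vinyl group and the methyl ester group, and its chain runs on through N8 to the terminal N5. The alkyne has two carbons to offer: C1, which bears a hydrogen, and C4, which bears the methylene group leading to the oxazole ring.

Two pairings are possible, and each makes two new bonds. The substituted carbon at carbon path is drawn as `C=C[C:6](C(=O)OC)=[N+:8]=[N-:5].c1coc(C[C:4]#[CH:1])n1>>C=C[C@@:6]1(C(=O)OC)[N:8]=[N:5][CH:1]=[C:4]1Cc1ncco1`: C6-C4 forms and N5-C1 forms. The substituted carbon at nitrogen path is drawn as `C=C[C:6](C(=O)OC)=[N+:8]=[N-:5].c1coc(C[C:4]#[CH:1])n1>>C=C[C@:6]1(C(=O)OC)[N:8]=[N:5][C:4](Cc2ncco2)=[CH:1]1`: C6-C1 forms and N5-C4 forms. Each product has a ring of five atoms, made of C6, N8, N5 and the two alkyne carbons, and in each C6-N8 drops to a single bond and C1-C4 to a double bond. The products part ways over the methylene group: in `C=C[C@@:6]1(C(=O)OC)[N:8]=[N:5][CH:1]=[C:4]1Cc1ncco1` it stands on the ring carbon next to C6, in `C=C[C@@:6]1(C(=O)OC)[CH:1]=[C:4](Cc2ncco2)[N:5]=[N:8]1` on the ring carbon next to N5.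

What has to be known? How high does each transition state lie above the separated starting molecules? How far have the new bonds come there? And does anything at the transition states tell the two paths apart?

At both transition states the reacting atoms form a ring of five atoms, and the ester carbonyl group on C6 is s-trans, its oxygen on the side of its bond to C6 away from the double bond C6-N8.

Heights need stated terms: here the setting, unless another is named: electronic energy, ωB97M-V/def2-TZVP//B3LYP-D3(BJ)/def2-SVP, the gas phase, with a barrier measured from the separated molecules. Counted this way, the barrier in electronic energy above the separated molecules at ωB97M-V/def2-TZVP//B3LYP-D3(BJ)/def2-SVP in the gas phase on the substituted carbon at nitrogen path, 19.2 kcal/mol, and that on the substituted carbon at carbon path, 18.8 kcal/mol, are about the same. A sceptic asks next how wide the gap is. The barrier in electronic energy above the separated molecules at ωB97M-V/def2-TZVP//B3LYP-D3(BJ)/def2-SVP in the gas phase of the substituted carbon at carbon path and that of the substituted carbon at nitrogen path lie 0.4 kcal/mol apart, which counts as about the same. Does that permit a verdict on the fork? The substituted carbon at carbon path and the substituted carbon at nitrogen path lie too close to name a winner.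

What then of the transition states themselves? The terms come ahead of any judgement on a bond: by bond order is meant the Wiberg bond order in the IAO basis, by charge the IAO charge, at B3LYP-D3(BJ)/def2-SVP. Side by side, the two paths are about the same in the mean share of their change in bond order that the two forming bonds have made, the charge on C6 and the synchronicity, all at the transition state. Where on the way from the starting molecules to the product does the saddle point lie? The transition state is early in both paths. Of the two new bonds on the substituted carbon at carbon path, which has come further? At the transition state of the substituted carbon at carbon path, N5-C1 and C6-C4 are about equally far along.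

Next comes the charge on the atoms that meet: the terminal nitrogen and the two alkyne carbons. The calculation places N5 with a charge of -0.04 e at the transition state of the substituted carbon at carbon path, C4 with a charge of -0.04 e and C1 with a charge of -0.22 e. The rival saddle point shows N5 with a charge of -0.06 e at the transition state of the substituted carbon at nitrogen path, C4 with a charge of -0.04 e and C1 with a charge of -0.22 e.

Where do the two products lie once the rings are closed? The reaction energy in electronic energy between the separate, relaxed molecules of the two sides at ωB97M-V/def2-TZVP//B3LYP-D3(BJ)/def2-SVP in the gas phase on the substituted carbon at nitrogen path, -45.2 kcal/mol, and that on the substituted carbon at carbon path, -44.5 kcal/mol, are about the same.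

How far does the gap hang on the level of theory? The level of the geometries gives a second pair to set beside the first: the barrier in electronic energy above the separated molecules at B3LYP-D3(BJ)/def2-SVP in the gas phase on the substituted carbon at carbon path, 13.1 kcal/mol, is lower than that on the substituted carbon at nitrogen path, 15.3 kcal/mol.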